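`C=[C:6](C)[C:2](=O)[N:7]=[C:1](N)N`

The bond C2-C6 of `C=C(C)C(=O)N=C(N)N` is the one that the opening step breaks. Written with labels, the molecule is `C=[C:6](C)[C:2](=O)[N:7]=[C:1](N)[NH2:8]`. C6 is the substituted carbon of an isopropenyl group. It carries a methyl group and a double bond to a terminal methylene carbon, and its remaining bond is to the carbonyl carbon C2. C2 is singly bonded to N7, and N7 is doubly bonded to C1, the carbon of a guanidine unit whose two other substituents are amino groups. One of these amino nitrogens is labelled N8. The atoms C6, C2, N7 and C1 lie in a row, and C1 and C6 stand at its two termini with no bond between them. Each step discussed below is documented by three stationary pictures, its reactant, its saddle point and its product, and the discussion is confined to these.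

What the two drawn sides require of this step can be stated compactly: in step 1 C1-C6 forms and C2-C6 breaks. The isopropenyl carbon is attached to the carbonyl carbon in the reactant and to the guanidine carbon in the product, while N7 keeps both of its carbon neighbours. The two bonds of N7 change in kind as drawn. C2-N7 rises to a double bond, and C1-N7 drops to a single bond.

At the saddle point the reacting atoms form a ring of four atoms, made up of C6, C2, N7 and C1. How far does C6 stand from each of the two carbons there? The optimised geometry has C1-C6 at 2.11 Å and C2-C6 at 2.06 Å at the saddle point of step 1. A second descriptor is the bond order. On its definition: the bond orders are of Wiberg's kind, in the IAO basis and the charges are IAO charges, at B3LYP-D3(BJ)/def2-SVP on the data set's geometries. How much bonding is there between C6 and each carbon in this one picture? The calculation assigns a bond order of 0.37 for C1-C6 at the saddle point of step 1 and a bond order of 0.34 for C2-C6. For the two bonds of N7 within the ring it returns a bond order of 1.58 for C2-N7 and a bond order of 1.02 for C1-N7.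

The product of this step is `C=C(C)C(N)(N)N=C=O`, with labels `C=[C:6](C)[C:1](N)([N:7]=[C:2]=O)[NH2:8]`. Read off the drawing, C2 is the middle carbon of an isocyanate group: it is doubly bonded to N7 on one side and to oxygen on the other, and it has no carbon substituent. C1 is a saturated carbon with four single bonds, to C6, to N7 and to the two amino nitrogens. The isopropenyl group itself is drawn unchanged, and neither side contains a ring.

Labels run through the whole chain; which of several like atoms carries a label into the next step is our convention and no finding.

With that said, the amino nitrogen N8 can be taken by its label into the second step. In its reactant N8 is bonded to C1, C1 to N7 and N7 to C2, while N8 and C2 share no bond. Setting this step's two sides next to each other gives its bond changes: in step 2 C2-N8 forms and C1-N8 breaks. As drawn, the two bonds of N7 change in kind. C1-N7 rises to a double bond, and C2-N7 drops to a single bond.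

Again the reacting atoms form a ring of four atoms at the saddle point, this time C1, N7, C2 and N8. Where does N8 stand between the carbon it is bonded to in the reactant and the one it is bonded to in the product? The saddle-point geometry shows C1-N8 at 1.79 Å and C2-N8 at 1.60 Å at the saddle point of step 2. This picture carries a bond order of 0.58 for C1-N8 and a bond order of 0.72 for C2-N8. The ring bonds of N7 come out with a bond order of 1.06 for C1-N7 and a bond order of 1.44 for C2-N7.

The product is `C=C(C)/C(N)=N\C(N)=O`, with labels `C=[C:6](C)/[C:1](N)=[N:7]\[C:2](=O)[NH2:8]`. C1 is trigonal: it bears C6, one amino group and a double bond to N7. C2 is a carbonyl carbon flanked by two nitrogens, N7 and the amino nitrogen N8. The group on N7 is a carbamoyl group. The drawing also specifies the arrangement of the substituents about the carbon-nitrogen double bond.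

From the first structure to the last, by the labels: C1-C6 and C2-N8 are there at the end and were not at the start; C2-C6 and C1-N8 were there at the start and are not at the end.

The drawings leave two things open. How high does each saddle point stand, and where does the last structure stand against the starting molecule?

What the energies are, and whose they are, has to be set down before any of them is quoted. At B3LYP-D3/TZVP in the gas phase, all energies are electronic energies, without zero-point or thermal corrections; a barrier counts from the molecule before its step, optimised on its own. Bond orders and charges are ours, at B3LYP-D3(BJ)/def2-SVP on the RGD1 data set's geometries; the energies, at B3LYP-D3/TZVP, are the set's own; it tied each saddle point to its reaction by a trained classifier and reports no path followed from any of them at a DFT level. The data set lists step 2 in the opposite direction: there the side told here as the reactant is listed as the product, and the barrier told here is counted from the data set's own energies of the saddle point and of that side.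

The joined profile, and what can be said of it, make up the remainder. We have joined these steps, which the data set holds as separate entries: one entry's product is the next entry's reactant, and its energies in the two entries agree within 0.05 kcal/mol. The numbers do not say that a molecule would take this road. The profile in kcal/mol, heights counted from the starting molecule: step 1, a barrier of 71.8 to a saddle point at 71.8, product at 18.7; step 2, a barrier of 27.4 to a saddle point at 46.1, product at 1.2. As to the last structure, this chain ends 1.2 kcal/mol above the starting molecule. On the second step: step 2's barrier, 27.4 kcal/mol, is counted from the product of step 1, which lies 18.7 kcal/mol above the starting molecule: so the saddle point of step 2 lies 46.1 kcal/mol above the starting molecule. Of all the points, the highest point of this chain is the saddle point of step 1, 71.8 kcal/mol above the starting molecule. On the barriers: the largest barrier, 71.8 kcal/mol, is step 1's, and no rise to a later saddle point is larger: judged by electronic energy, step 1 is the slowest step of this chain.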